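Which bonds have to be made and broken in `CC[C:4]#[N+:1][CH-:3]/[CH:2]=[CH:5]/C>>CC[C:4]1=[N:1][CH:3]=[CH:2][C@@H:5]1C`, and what barrier does the step carry? The step drawn here, read from left to right, is a 1,5-electrocyclisation of a C-vinyl nitrile ylide. C4-C5 is the one bond to be made, and the step breaks none. The reactant is an open chain. C4 carries an ethyl group and a triple bond to N1, which bears the positive charge. C3, bonded to N1, bears the negative charge and one hydrogen. C2 links C3 to a double bond that ends at C5, and C5 carries a methyl group. C2-C5 drops to a single bond, C3-C2 rises to a double bond, and the triple bond at C4 becomes a double bond to N1. The new C4-C5 bond closes a neutral five-membered ring, in which C5 is a stereocentre bearing one hydrogen and the methyl group, and C4 bears the ethyl group.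

Both barriers start from the reactant at its lowest located minimum; B3LYP-D3(BJ)/def2-SVP, gas phase, is the level of geometries, harmonic frequencies and energies alike; in this class one molecule passes through the saddle point. To the electronic barrier is added the change in zero-point energy, the energy that a molecule's vibrations keep even at absolute zero. This step has an electronic barrier of 12.9 kcal/mol; with zero-point energy it stands at 12.6 kcal/mol: a correction of -0.3 kcal/mol. Four in five of 145 counted steps of the class show a correction from -0.6 kcal/mol to -0.2 kcal/mol, median -0.4 kcal/mol; this step's correction lies inside that range. An estimate for a further step of the class: its electronic barrier with 0.4 kcal/mol taken off, give or take 0.2 kcal/mol; at least four counted steps in five bear that out. 12.9 kcal/mol less 0.4 kcal/mol leaves 12.5 kcal/mol; computed: 12.6 kcal/mol; the gap, 0.1 kcal/mol, lies inside the margin.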